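Start with the bonds in `C[C:4](C)=[N+:9](C(F)F)[BH3-:8]>>C[CH:4](C)[N:9](C(F)F)[BH2:8]`: H8-C4 forms and B8-H8 breaks. Now read the left side with me. C4 carries two methyl groups and a double bond to N9. N9 bears the formal plus charge and a difluoromethyl group, and B8 bears the formal minus charge and three hydrogens, H8 among them. What do you see on the right? C4 now holds the former H8 beside its two methyl groups, C4-N9 drops to a single bond, and B8 keeps two hydrogens. Both formal charges are gone. The step drawn here, read from left to right, is a hydride shift from boron to carbon in the Lewis adduct of a borane and an imine. The step starts from the Lewis adduct of the borane and the imine, and the B-N bond stays; the saddle point and the path are computed here for that adduct alone, in the gas phase.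

So what is open for you? How high is the saddle point on this path? From which point do you start the count? And what becomes of the number when you change the level on the same geometries? Take these one at a time.

Fix the terms for every energy now: unless something else is named, an energy here is an electronic energy at ωB97M-V/def2-TZVP on geometries from B3LYP-D3(BJ)/def2-SVP in the gas phase and a barrier is counted from the reactant at its lowest located minimum. Counted that way, the calculation arrives at a 21.9 kcal/mol barrier at ωB97M-V/def2-TZVP//B3LYP-D3(BJ)/def2-SVP in the gas phase, in electronic energy, above the reactant at its lowest located minimum.

Is that the one place you can start from? Follow the path from the saddle point back to the minimum at its reactant end. That minimum is a starting point of its own. For this start, the calculation has a 21.7 kcal/mol barrier at ωB97M-V/def2-TZVP//B3LYP-D3(BJ)/def2-SVP in the gas phase, in electronic energy, above the minimum at the reactant end of the path. Two zeros for one saddle point: when you quote the barrier, say which of them you mean.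

Now keep the geometries and change the level. What do five levels give, side by side? On the geometries optimised at B3LYP-D3(BJ)/def2-SVP, the saddle point's and those of the minima on both sides, the barrier in electronic energy above the reactant at its lowest located minimum in the gas phase comes to 22.6 kcal/mol at B3LYP-D3(BJ)/def2-SVP, 21.5 kcal/mol at M06-2X/6-311+G(d,p), 22.1 kcal/mol at M06-2X/def2-TZVP, 21.3 kcal/mol at PBE0-D3(BJ)/def2-SVP and 21.9 kcal/mol at ωB97M-V/def2-TZVP. Three of them you can hold against the level that made the geometries. How does each move the number? Take them one by one: set against B3LYP-D3(BJ)/def2-SVP, M06-2X/6-311+G(d,p)//B3LYP-D3(BJ)/def2-SVP lowers the barrier, counted from the reactant at its lowest located minimum, by 1.1 kcal/mol; both barriers are in electronic energy in the gas phase. Next, set against B3LYP-D3(BJ)/def2-SVP, M06-2X/def2-TZVP//B3LYP-D3(BJ)/def2-SVP moves the barrier, counted from the reactant at its lowest located minimum, by 0.5 kcal/mol: the two values count as about the same; both barriers are in electronic energy in the gas phase. And then, set against B3LYP-D3(BJ)/def2-SVP, PBE0-D3(BJ)/def2-SVP//B3LYP-D3(BJ)/def2-SVP lowers the barrier, counted from the reactant at its lowest located minimum, by 1.3 kcal/mol; both barriers are in electronic energy in the gas phase.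

Where does the step lead? You arrive at the product, `BN(C(C)C)C(F)F`. The step shows a reaction energy of -28.9 kcal/mol at B3LYP-D3(BJ)/def2-SVP in the gas phase, in electronic energy, between the minima at the two ends of the path. The calculation also finds a reaction energy of -29.1 kcal/mol at ωB97M-V/def2-TZVP//B3LYP-D3(BJ)/def2-SVP in the gas phase, in electronic energy, between the minima at the two ends of the path.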